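Which bonds form and break in this step, and what stands at its reacting atoms? On the left, `CC(C)O[C@H:1]1[CH:6]=[C:7](C)[O:9]1` carries an isopropoxy group and a hydrogen on the ring carbon C1, a hydrogen on C6 and a methyl group on C7; on the right stands `CC(C)O/[CH:1]=[CH:6]/[C:7](C)=[O:9]`. As drawn, from left to right, this step is a four-electron ring opening of a 2H-oxete. The reactant is a four-membered ring of three carbons and one oxygen. Its double bond lies between C6 and C7, and C1 is its stereocentre. The product is an open chain: a methyl ketone with C7 as its carbonyl carbon, joined through C6 to the alkene carbon C1, which bears the isopropoxy oxygen. The bond that breaks is O9-C1, and no bond forms between atoms that were unbonded. O9-C7 rises to a double bond. C6-C1 rises to a double bond. C7-C6 drops to a single bond. Across C6-C1, the isopropoxy group on C1 and the acetyl group on C6 stand trans. C1 is a stereocentre on the left and an alkene carbon on the right. In this class one molecule becomes another; each reaction energy is the difference between the reactant and the product, each at its lowest located minimum: what the product side has, less what the reactant side has; the level is B3LYP-D3(BJ)/def2-SVP in the gas phase, for geometries and harmonic frequencies too. This step's reaction energy: -29.0 kcal/mol in electronic energy, -29.1 kcal/mol with zero-point energy; the correction is -0.1 kcal/mol. Zero-point energy is what vibrations hold even at absolute zero; the number of molecules stays the same, so no free motion is traded for vibration: the correction comes from vibrations that have grown stiffer or softer. Over all 14,077 computed steps in which one molecule becomes another, whatever their class, none larger than 26 non-hydrogen atoms, the median of the corrections is 0.0 kcal/mol and four in five fall between -0.9 kcal/mol and +1.8 kcal/mol; a step of an unknown class can go by its electronic reaction energy alone, give or take 1.8 kcal/mol. In this class by itself 319 steps are counted: a median correction of -0.5 kcal/mol, with four in five from -0.9 kcal/mol to -0.2 kcal/mol; this step's own correction lies over that range. On a further step of the class the estimate of the reaction energy with zero-point energy is its electronic reaction energy less 0.5 kcal/mol, give or take 0.4 kcal/mol, as far as that range reaches from the median; the margins told here describe the correction's spread, not the reaction energy's accuracy. On this step the coarser rule adds nothing: -29.0 kcal/mol against -29.1 kcal/mol computed, 0.1 kcal/mol apart, inside the coarser rule's margin of 1.8 kcal/mol. The class's rule, worked likewise: -29.0 kcal/mol less 0.5 kcal/mol gives -29.5 kcal/mol, 0.4 kcal/mol from the computed -29.1 kcal/mol, inside the class's margin of 0.4 kcal/mol; of the two the rule by the count of molecules lands nearer; a step beyond the end of the class's range that lies nearer the median can still lie inside the class's margin, which is that range's longer side.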